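Step under study: `C[SiH:4](C)[O:9]/[C:2](C(F)(F)F)=[CH:7]\[C:5](c1ccoc1)=[O:3]>>C[SiH:4](C)[O:3]/[C:5](c1ccoc1)=[CH:7]\[C:2](C(F)(F)F)=[O:9]`.

The forecaster pictured Si4 bound to O9 and O3 at once at the saddle point. It reasoned that neither oxygen would lose its bond to silicon before the other had its own, and that this would keep the barrier down. It also reasoned that a silicon with one hydrogen and two methyl groups should be small and electrophilic, and that a five-coordinate arrangement should be easy to reach.

Next, the substituents. In the reactant O9 carries the silicon and sits on C2, beside the trifluoromethyl group, and the ketone carbon C5 carries the furan ring. In the product O3 carries the silicon on C5, and the carbonyl at C2 stands beside the trifluoromethyl group. The forecaster judged that placement of a carbonyl to be unfavorable. It concluded that the reactant side should be the more stable, and that the step should be somewhat uphill. The forecaster inferred a transition state leaning toward the product. The new O3-Si4 bond should be slightly more formed than the old O9-Si4 bond would be retained. Both silicon-oxygen distances should be stretched beyond a normal single bond, with the forming one a little shorter than the breaking one. The position was expected to be late.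

The step drawn here, read from left to right, is a 1,5-shift of a silyl group between the two oxygens of a silyl enol ether of a 1,3-dicarbonyl compound.

Back to the drawing. O3-Si4 forms and O9-Si4 breaks. C5-C7 rises to a double bond, and C2-O9 rises to a double bond. O3-C5 drops to a single bond, and C7-C2 drops to a single bond.

The calculation locates a saddle point with a single imaginary frequency of 134i cm-1. Now the silicon distances, starting from the bond that has to go. The reactant structure has O9-Si4 at 1.73 Å at the reactant end of the path. The optimised transition state has O9-Si4 at 1.93 Å at the transition state. The forecast of 1.98 Å for O9-Si4 is 0.05 Å longer than the calculated value and counts as a hit.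

The other side of the silicon comes next. Here the transition state shows O3-Si4 at 1.95 Å. The forecast of 1.92 Å for O3-Si4 is 0.03 Å shorter than the calculated value and counts as a hit. The finished bond stands as O3-Si4 at 1.72 Å at the product end of the path.

Before any talk of bond orders and charges, a note on definitions: the charges are IAO charges and the bond orders are of Wiberg's kind, in the IAO basis, at B3LYP-D3(BJ)/def2-SVP. The reactant end carries O9 with a charge of -0.53 e at the reactant end of the path, O3 with a charge of -0.45 e and Si4 with a charge of 1.16 e. The transition state carries O9 with a charge of -0.46 e at the transition state, O3 with a charge of -0.46 e and Si4 with a charge of 1.13 e.

On the carbon frame the transition state has a C5-C7 bond order of 1.25 and a C7-C2 bond order of 1.43. The carbon-oxygen bonds of the frame come in with a C2-O9 bond order of 1.38 and an O3-C5 bond order of 1.41. Around silicon the transition state has an O3-Si4 bond order of 0.44 and an O9-Si4 bond order of 0.44.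

How far along is the step at that point? O3-Si4 has made 61% of its change in bond order, and O9-Si4 has made 36% of its change in bond order. The two forming and breaking bonds have made 49% of their change in bond order on average. The calculation also has a synchronicity of 0.74 at the transition state. The blind forecast that the transition state would be late does not hold: the saddle point is central.

Now the imaginary mode itself. O3-Si4 makes up 51% of the stretching of the two forming and breaking bonds in the imaginary mode, and O9-Si4 makes up 49% of the stretching of the two forming and breaking bonds in the imaginary mode.

Last question: how high is the climb? Energies are given in electronic energy at ωB97M-V/def2-TZVP//B3LYP-D3(BJ)/def2-SVP in the gas phase, unless something else is named, and a barrier is counted from the reactant at its lowest located minimum. For this step the calculation gives an 8.7 kcal/mol barrier in electronic energy above the reactant at its lowest located minimum at ωB97M-V/def2-TZVP//B3LYP-D3(BJ)/def2-SVP in the gas phase. The blind forecast of 20.0 kcal/mol for the barrier in electronic energy above the reactant at its lowest located minimum at ωB97M-V/def2-TZVP//B3LYP-D3(BJ)/def2-SVP in the gas phase lies 11.3 kcal/mol over the calculated value.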